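The trifluoromethyl member: `C/[N+:4]([CH2-:6])=[CH:9]/[C:1](C)=O.FC(F)(F)[C:5]#[CH:2]>>C[N:4]1[CH2:6][CH:2]=[C:5](C(F)(F)F)[C@@H:9]1[C:1](C)=O`

The dimethoxyboryl member: `C/[N+:4]([CH2-:6])=[CH:9]/[C:1](C)=O.COB(OC)[C:5]#[CH:2]>>COB(OC)[C:5]1=[CH:2][CH2:6][N:4](C)[C@@H:9]1[C:1](C)=O`

Taken from left to right as drawn, the one reaction is a 1,3-dipolar cycloaddition of an azomethine ylide to an alkyne and so is the other.

Same first partner on the left of both: the azomethine ylide, with its methylene end C6 on N4, and C9 as the other carbon on N4, carrying the acetyl group through C1. Second partner on the left: a terminal alkyne, with hydrogen on C2 and the changed group on C5. On the right of each stands one molecule with a five-membered ring. Its ring atoms, in order, are N4, C6, C2, C5, C9. Two bonds are new there, for both members: C9-C5 and C6-C2. No bond has vanished outright, but C5-C2, a triple bond on the left, is a double bond on the right, and the carbon-nitrogen double bond of the ylide is a single bond. The formal charges on N4 and C6 are gone as well. The one changed group sits directly on C5, an atom whose bonds change, on both sides. In the trifluoromethyl member C5 carries a trifluoromethyl group through its carbon; in the dimethoxyboryl member it carries a boron atom with two methoxy groups. On the left C5 is an alkyne carbon; on the right it is the ring carbon between C9 and C2.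

Right-hand side less left-hand side, taken between the separate, relaxed molecules of the two sides: that is either member's reaction energy; only the medium changes; the reaction energies stay electronic and at B3LYP-D3(BJ)/def2-SVP; which member has the lower, that is the more negative, reaction energy is said only for differences above 1.0 kcal/mol; the same structures, those optimised in the gas phase, are used in both media.

The reaction energies in the gas phase are -76.3 kcal/mol (the trifluoromethyl member) and -63.9 kcal/mol (the dimethoxyboryl member); the two differ by 12.4 kcal/mol, with the trifluoromethyl member the lower.

In a conductor-like polarizable continuum model of acetonitrile, -71.4 kcal/mol is computed as the reaction energy of the trifluoromethyl member, -58.3 kcal/mol as that of the dimethoxyboryl member: a difference of 13.1 kcal/mol, and the trifluoromethyl member lies lower.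

On paper, the dimethoxyboryl member's reaction forwards and the trifluoromethyl member's backwards add up to an exchange, whose energy is the dimethoxyboryl member's reaction energy less the trifluoromethyl member's.

Between the gas phase and the conductor-like model of acetonitrile the shifts in reaction energy are +4.9 kcal/mol for the trifluoromethyl member, +5.6 kcal/mol for the dimethoxyboryl member; the difference reads +12.4 kcal/mol in the gas phase and +13.1 kcal/mol in the conductor-like model of acetonitrile and so changes by 0.7 kcal/mol.

For this class the count runs over 545 pairs, which draw on 374 reactions: a reaction energy shifts by 4.2 kcal/mol in the median, a difference by 0.8 kcal/mol (sizes only); eight in ten differences change by 1.5 kcal/mol at most; a lower member can be named in the gas phase in 468 pairs: in the conductor-like model of acetonitrile the same member is lower in 444, the other in none, and the call is too close in 24; this pair is part of that count.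

In the case of one more pair from this class, no correction is applied: the difference in the gas phase is taken over in the conductor-like model of acetonitrile, and eight times out of ten that misses by 1.5 kcal/mol or less; of the 468 ranked pairs the ranking survives in 444; single reaction energies are shifted at least twice as much, 4.2 kcal/mol against 0.8 kcal/mol in the median; whether the continuum model is right in itself, these counts do not say.

Carried over unchanged, this pair's difference would be off by 0.7 kcal/mol, within the 1.5 kcal/mol allowed; and the trifluoromethyl member keeps the lower reaction energy from the gas phase to the conductor-like model of acetonitrile.

How often such an estimate holds was counted on some computed cases of the class; for further cases it may hold less often.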